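The 1,3-dioxolan-2-yl member: `C[CH2:9][OH:8].FC(F)(F)[C:6](C1OCCO1)=[O:7]>>C[CH:9]=[O:8].FC(F)(F)[C@H:6](C1OCCO1)[OH:7]`

The 4-pyridyl member: `C[CH2:9][OH:8].FC(F)(F)[C:6](c1ccncc1)=[O:7]>>C[CH:9]=[O:8].FC(F)(F)[C@@H:6](c1ccncc1)[OH:7]`

The two reactions shown share their class: either one, taken from left to right as drawn, is an uncatalysed transfer of two hydrogens from an alcohol to a carbonyl group.

The 1,3-dioxolan-2-yl member and the 4-pyridyl member share the same alcohol on the left-hand side: ethanol, with H9 on C9 and H8 on O8. Beside it stands a ketone in each member, with C6 double-bonded to O7 and carrying a trifluoromethyl group. The right-hand side of each reaction holds acetaldehyde and a secondary alcohol. Two bonds on the right-hand side are absent on the left-hand side, H9-C6 and H8-O7, and two bonds of the left-hand side are gone, H9-C9 and O8-H8. C9-O8 rises to a double bond, and C6-O7 drops to a single bond. On the right-hand side, C6 carries four different groups and is drawn as a single stereoisomer. The one group that is changed is the remaining substituent on C6. In the 1,3-dioxolan-2-yl member it is a saturated five-membered ring with two oxygen atoms, bonded to C6 through the ring carbon between them. In the 4-pyridyl member it is a six-membered pyridine ring, bonded to C6 through the ring carbon opposite the nitrogen. On both sides of each reaction this group stands directly on C6, an atom whose bonds change, and next to O7. It lies in a different molecule from C9 and O8.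

Which member has the lower, that is the more negative, reaction energy is said only for differences above 1.0 kcal/mol; the reaction energies compared are electronic ones, from the single level B3LYP-D3(BJ)/def2-SVP; both reaction energies are defined alike: the difference between the separate, relaxed molecules of the two sides, with the left-hand side subtracted; structures are not part of the comparison: reactants and products are the gas-phase ones in both media.

The 1,3-dioxolan-2-yl member has a reaction energy of -12.5 kcal/mol in the gas phase, the 4-pyridyl member one of -4.7 kcal/mol; the 1,3-dioxolan-2-yl member's reaction energy is the lower of the two, by 7.8 kcal/mol.

In a conductor-like polarizable continuum model of toluene the 1,3-dioxolan-2-yl member shows a reaction energy of -13.3 kcal/mol, the 4-pyridyl member one of -5.9 kcal/mol; the two differ by 7.4 kcal/mol, with the 1,3-dioxolan-2-yl member the lower.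

The difference, the 4-pyridyl member's reaction energy less the 1,3-dioxolan-2-yl member's, is what a formal exchange would cost or give: the 4-pyridyl member's reaction forwards together with the 1,3-dioxolan-2-yl member's backwards.

Putting the conductor-like model of toluene in place of the gas phase shifts the 1,3-dioxolan-2-yl member's reaction energy by -0.8 kcal/mol and the 4-pyridyl member's by -1.2 kcal/mol; the difference was +7.8 kcal/mol and becomes +7.4 kcal/mol: a change of 0.4 kcal/mol.

From 215 reactions of this class 242 pairs were formed and counted: the median sizes are 0.5 kcal/mol for the shift of a reaction energy and 0.3 kcal/mol for the change of a difference; in eight pairs out of ten the change stays at 0.6 kcal/mol or less; of 153 pairs with a lower member in the gas phase, that member is still the lower in the conductor-like model of toluene in 146, the other one in none, and the call is too close in 7; that count includes this pair.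

Looking ahead to the next pair of this class, carry the difference in the gas phase over unchanged; eight times out of ten the difference in the conductor-like model of toluene lies within 0.6 kcal/mol of that; the ranking is kept in 146 of 153 ranked pairs; for a single reaction energy the median shift is 0.5 kcal/mol, above the difference's 0.3 kcal/mol yet under two times that; what is measured is the change of medium, not the error of the continuum model.

Carried over unchanged, this pair's difference would be off by 0.4 kcal/mol, within the 0.6 kcal/mol allowed; the ranking is the same both times: the 1,3-dioxolan-2-yl member lies lower in the gas phase and in the conductor-like model of toluene.

How often such an estimate holds was counted on some computed cases of the class; for further cases it may hold less often.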